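For the step `C=N[C:3](=O)[CH2:4][CH3:1]>>[CH2:1]=[CH2:4].C=N[CH:3]=O`, which bonds change, and how does its barrier stand at two kinds of calculation among the steps of its class? C3-H1 has to form, and C1-H1 and C4-C3 have to break. The steps classed with this one are steps that start from one molecule, taken from two public data sets and computed anew; they share one pattern of bonds with it: a carbon-hydrogen bond forms, a carbon-carbon bond breaks, a carbon-hydrogen bond breaks and a carbon-carbon single bond becomes a double bond. In the steps of one class the same bonds change and the same ones share an atom; the members have at most 10 non-hydrogen atoms. The reactant is one open-chain molecule with no ring as drawn. C3 is a carbonyl carbon: it bears a doubly bonded oxygen, a nitrogen and the ethyl chain through C4. That nitrogen carries a terminal methylene group by a double bond, which makes the unit on C3 a methylene imine. C4 is the methylene carbon of the ethyl chain, with two hydrogens, and is bonded to C3 and C1. C1 is the terminal methyl carbon and carries three hydrogens, of which H1 is the one that has to leave. At the saddle point C3, C4, C1 and H1 form a ring of four atoms. The products are ethene, with C4-C1 as its new double bond and two hydrogens on each carbon, and a formyl imine, in which C3 bears the former H1 in place of C4. Electronic energies in the gas phase, barriers from the minimum at the reactant end of the path; both levels on geometries from B3LYP-D3(BJ)/def2-SVP. At B3LYP/def2-SVP this step's barrier is 96.6 kcal/mol, at B3LYP-D3(BJ)/def2-SVP 96.0 kcal/mol: a move by -0.6 kcal/mol. Eight of ten of the 309 steps of its class computed alike show a move between -0.6 kcal/mol and +0.3 kcal/mol, with a median of -0.2 kcal/mol: this step lies at the lower edge of that span. In the median the class hardly moves, by -0.2 kcal/mol: what matters is the allowance; the barrier at B3LYP-D3(BJ)/def2-SVP of a next step computed alike is estimated by its barrier at B3LYP/def2-SVP with the class's median added, give or take 0.5 kcal/mol: the sum lay that near in eight of ten or more of the steps counted. If nothing is added, this step's barrier at B3LYP/def2-SVP is 0.6 kcal/mol off the one at B3LYP-D3(BJ)/def2-SVP; the class's median added gives a sum of 96.4 kcal/mol, 0.4 kcal/mol away: within the allowance. This step is itself among the 309 steps counted.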